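Where on its path does the saddle point of `c1ccc([C:4]#[N+:8][S-:7])cc1.CO[CH:1]=[CH2:5]>>CO[C@@H:1]1[S:7][N:8]=[C:4](c2ccccc2)[CH2:5]1` lie, and where does that place this step among the steps of its class?

Two bonds have to be made: C4-C5 forms between the carbon of the nitrile sulfide unit and the methylene carbon of the alkene, and S7-C1 forms between the sulfur and the alkene carbon that bears the oxygen. No bond breaks outright. C5-C1 drops to a single bond, and C4-N8 drops from the triple bond drawn in the reactant to the double bond drawn in the product.

One reactant, `c1ccc([C:4]#[N+:8][S-:7])cc1`, is benzonitrile sulfide, a linear-drawn chain of three atoms, C4, N8 and S7, with a phenyl group on its carbon end. The other reactant, `CO[CH:1]=[CH2:5]`, is methyl vinyl ether, an alkene with a methoxy group on one of its two carbons. The product, `CO[C@@H:1]1[S:7][N:8]=[C:4](c2ccccc2)[CH2:5]1`, is a five-membered ring of three carbons, one nitrogen and one sulfur, with its sulfur and nitrogen bonded to each other.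

As drawn, from left to right, this step is a 1,3-dipolar cycloaddition of a nitrile sulfide to an alkene.

Now the reacting atoms, one by one. C4 carries the phenyl group in both the reactant and the product; its other neighbour in the reactant is N8, and the product adds C5 as a neighbour. N8 bears a formal positive charge and S7 a formal negative charge in the reactant, and the product is drawn with neither charge. N8 carries no substituent of its own. S7 is the open end of the chain, and it keeps its link to N8, drawn single on both sides.

On the alkene, C1 carries the methoxy group and one hydrogen, while C5 carries two hydrogens and no other group. The pairing as drawn therefore joins the phenyl-bearing carbon to the unsubstituted methylene end, and the sulfur to the methoxy-bearing carbon. In the product, C5 is the ring methylene between C4 and C1. C1 there has four different neighbours, namely sulfur, the methoxy oxygen, C5 and hydrogen, and it is drawn with one configuration.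

Energies are electronic, at B3LYP-D3(BJ)/def2-SVP in the gas phase, counted from the complex of the two partners; how far a bond has come means the share made of its change in Wiberg bond order between the path's two ends. This step's barrier is 11.7 kcal/mol and its reaction energy -34.6 kcal/mol. At the saddle point C4-C5 measures 2.23 Å (bond order 0.29) and S7-C1 measures 3.00 Å (bond order 0.17). On the mean the two forming bonds have come 24% of their way at the saddle point; the 410 steps of its class computed alike show a median of 27%, eight of ten between 22% and 32%: this step lies inside that span. Cut in two at their median reaction energy, -33.6 kcal/mol, these steps part so: the more downhill half has its saddle points at a median of 26%, the other half at 29%: in this class the bonds have come less far at the saddle points of the more downhill steps; this step is of the more downhill half. Beside two other classes computed alike, from the most downhill on, each with its median reaction energy and the median of how far the bonds have come at its saddle points: this step's own class, 410 steps: -33.6 kcal/mol, 27%; 342 steps of the kind a [2+2] cycloaddition of a ketene with a carbonyl compound to a beta-lactone: -30.7 kcal/mol, 34%; 210 steps of the kind an electrocyclic ring opening of a cyclobutene: -9.5 kcal/mol, 45%. A next step of this step's class has 5 points to allow for around the class's median: eight of ten or more of its steps keep within that; less far the more downhill that next step is. On the same geometries the more reliable ωB97M-V/def2-TZVP gives this step a reaction energy of -44.5 kcal/mol. At ωB97M-V/def2-TZVP the median reaction energy for this step's class would be about -44 kcal/mol in place of -33.6 kcal/mol.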